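Look with me at one pair of starting molecules and two ways of joining them. On one side you have the sulfine `CCC/[C:5](C)=[S+:9]/[O-:7]`. C5 carries a methyl and a propyl group and is double-bonded to S9, and S9 is bonded to O7, with a formal positive charge on sulfur and a formal negative charge on oxygen. On the other side you have the terminal alkyne `N#CC[C:6]#[CH:2]`. C2 carries the hydrogen, and C6 carries the cyanomethyl group.

What can these two do? The chain of C5, S9 and O7 has two ends, and each end takes one alkyne carbon. The alkyne has two different ends, so there are two ways round, and each way makes two new bonds.

In one of them C5 bonds to C6 and O7 bonds to C2: `CCC/[C:5](C)=[S+:9]/[O-:7].N#CC[C:6]#[CH:2]>>CCC[C@:5]1(C)[S:9][O:7][CH:2]=[C:6]1CC#N`. This is the substituted carbon at carbon path, named for the carbon with the cyanomethyl group, which ends up bonded to C5.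

The substituted carbon at carbon path: this sulfine has two forms, and this step starts from the one with the larger group on carbon across from the oxygen; its barrier and reaction energy count from that form alone.

In the other, C5 bonds to C2 and O7 bonds to C6: `CCC/[C:5](C)=[S+:9]/[O-:7].N#CC[C:6]#[CH:2]>>CCC[C@@:5]1(C)[S:9][O:7][C:6](CC#N)=[CH:2]1`. This is the substituted carbon at oxygen path, where the carbon with the cyanomethyl group ends up bonded to O7.

The substituted carbon at oxygen path: this sulfine has two forms, and this step starts from the one with the larger group on carbon across from the oxygen; its barrier and reaction energy count from that form alone.

Now compare the two products, `CCC[C@:5]1(C)[S:9][O:7][CH:2]=[C:6]1CC#N` and `CCC[C@:5]1(C)[CH:2]=[C:6](CC#N)[O:7][S:9]1`. Each has a five-membered ring of C5, S9, O7, C2 and C6, with a double bond between C2 and C6, and in each C5-S9 drops to a single bond. What differs is which alkyne carbon is bonded to which end of the chain.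

That leaves you with three questions. How far has each new bond come at the transition state? How high is each barrier? And what sets the two transition states apart?

Start with the bonds. In either path the reacting atoms form a ring of five atoms at the transition state, and you have two new bonds to watch in each. By bond order is meant the Wiberg bond order in the IAO basis, at B3LYP-D3(BJ)/def2-SVP.

Take the substituted carbon at carbon path, with its pair C5-C6 and O7-C2. How far have they come? C5-C6 stands at 31% of its change in bond order at the transition state of the substituted carbon at carbon path, and O7-C2 stands at 31% of its change in bond order.

Now turn to the substituted carbon at oxygen path, with its pair C5-C2 and O7-C6. C5-C2 stands at 36% of its change in bond order at the transition state of the substituted carbon at oxygen path, and O7-C6 stands at 26% of its change in bond order.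

So to the second question: how high is each barrier? The level is ωB97M-V/def2-TZVP//B3LYP-D3(BJ)/def2-SVP in the gas phase, the energies are given in electronic energy and a barrier is counted from the separated molecules, unless something else is named. In the calculation, from the substituted carbon at oxygen path to the substituted carbon at carbon path the barrier in electronic energy above the separated molecules at ωB97M-V/def2-TZVP//B3LYP-D3(BJ)/def2-SVP in the gas phase goes up by 3.1 kcal/mol, from 21.4 kcal/mol to 24.5 kcal/mol.

Where does that leave the fork? The substituted carbon at oxygen path is favoured over the substituted carbon at carbon path, of the paths computed.

Next, set the two transition states side by side, one question at a time. How far have the pairs of bonds come, taken as pairs? The mean share of their change in bond order that the two forming bonds have made at the transition state of the substituted carbon at oxygen path, 31%, and that at the transition state of the substituted carbon at carbon path, 31%, are about the same. And where do the two saddle points stand on their paths? The transition state is early in both paths.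

How evenly is the bond making shared within each pair? The synchronicity at the transition state of the substituted carbon at oxygen path, 0.84, is smaller than that at the transition state of the substituted carbon at carbon path, 0.99. You can also read one of the pairs bond by bond: at the transition state of the substituted carbon at carbon path, O7-C2 and C5-C6 are about equally far along.

What about the two products, each relaxed on its own? The reaction energy in electronic energy between the separate, relaxed molecules of the two sides at ωB97M-V/def2-TZVP//B3LYP-D3(BJ)/def2-SVP in the gas phase on the substituted carbon at oxygen path, -52.5 kcal/mol, is lower than that on the substituted carbon at carbon path, -49.8 kcal/mol.

Finally, set one further pair of barriers beside the two you have seen. The barrier in electronic energy above the separated molecules at B3LYP-D3(BJ)/def2-SVP in the gas phase on the substituted carbon at oxygen path, 11.6 kcal/mol, is lower than that on the substituted carbon at carbon path, 14.4 kcal/mol.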